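`CCC[C@:3]1(C)[CH2:8][O:4][C:6]1=O`

The bonds to watch are C3-C8, O4-C6, C3-C6 and C8-O4, in the step as drawn: `CCC[C@:3]1(C)[CH2:8][O:4][C:6]1=O>>CCC[C:3](C)=[C:6]=O.[CH2:8]=[O:4]`. The step drawn here, read from left to right, is a [2+2] cycloreversion of a beta-lactone to a ketene and a carbonyl compound. The reactant `CCC[C@:3]1(C)[CH2:8][O:4][C:6]1=O` is a single molecule with a four-membered ring, and the ring atoms run C3, C8, O4, C6 and back to C3. O4 is the ring oxygen. C6 is the carbonyl carbon of the lactone: it carries a carbonyl oxygen outside the ring and is bonded to O4 on one side and to C3 on the other. C8 is a plain methylene, bonded to C3 and O4 and carrying two hydrogens. C3 carries no hydrogen at all: its four neighbours are C6, C8, a methyl group and a propyl chain, and it is drawn as a stereocentre. All four ring bonds change. C3-C8 breaks and O4-C6 breaks; these two share no atom and lie across the ring from each other. C3-C6 rises to a double bond, and C8-O4 rises to a double bond. The methyl group, the propyl chain and the carbonyl oxygen stay on the atoms that carry them in the reactant, and no hydrogen changes its atom. One molecule gives two open-chain products. In the ketene `CCC[C:3](C)=[C:6]=O`, C6 now bears two double bonds, and C3 is a stereocentre no longer. In formaldehyde, `[CH2:8]=[O:4]`, O4 has become a carbonyl oxygen on C8. Barriers from the reactant at its lowest located minimum, in electronic energy, in the gas phase, on geometries optimised at B3LYP-D3(BJ)/def2-SVP. At B3LYP-D3(BJ)/def2-SVP this step's barrier is 59.5 kcal/mol, at B3LYP-D3(BJ)/def2-TZVP 56.2 kcal/mol: a move by -3.3 kcal/mol. Among the 161 steps of its class computed alike the median move is -2.7 kcal/mol; between -3.6 kcal/mol and -2.3 kcal/mol lie eight of ten: this step lies inside that span. In eight of ten or more of these steps the class's median, added to the barrier at B3LYP-D3(BJ)/def2-SVP, gave the barrier at B3LYP-D3(BJ)/def2-TZVP to within 0.9 kcal/mol: on a next step of the class computed alike allow for that much. Tried on this step: 56.8 kcal/mol expected, 56.2 kcal/mol found at B3LYP-D3(BJ)/def2-TZVP: off by 0.6 kcal/mol, inside the allowance. This step's barrier is better taken from ωB97M-V/def2-TZVP, which on the same geometries gives 63.5 kcal/mol.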